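`Brc1ccc(CSC[C:1](c2c[nH]c3ccccc23)=[O:5])cc1.[RuH2:4]<-1<-2(<-[C-]#[O+])<-[P](C)(CC[NH:3]1CC[P]2(C)C)C`

The organic partner is a ketone: C1 is bonded to O5, to a fused ring system holding a nitrogen, and to a methylene that carries a bromobenzyl thioether, and no bond in the drawing ties it to the metal. You asked what it costs to hand this ketone a hydride from ruthenium, and here is the step: `Brc1ccc(CSC[C:1](c2c[nH]c3ccccc23)=[O:5])cc1.[RuH2:4]<-1<-2(<-[C-]#[O+])<-[P](C)(CC[NH:3]1CC[P]2(C)C)C>>Brc1ccc(CSC[C@@H:1](c2c[nH]c3ccccc23)[O-:5])cc1.[RuH+:4]<-1<-2(<-[P](C)(C)CC[NH:3]2CC[P]1(C)C)<-[C-]#[O+]`

The step is the shift of a hydride from a pincer complex of ruthenium to a carbonyl group, as far as the ion pair. In the drawing an arrow marks a bond for which the ligand gives both electrons. OrbMol v2 (a neural network potential) gave geometries and energies. At the start the two molecules lie together as one complex. Only this one step of the cycle was computed. In the starting complex Ru4 holds carbon monoxide and an amine pincer with two dimethylphosphino arms, and Ru4 also holds H4 and a second hydride, while N3 carries H3. By the drawing, C1-H4 forms while Ru4-H4 breaks.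

The forecaster saw the drawing, the kind of step, the method and a note on the starting form, but no number. The forecaster reasoned that a strong donor opposite H4, most likely the second hydride, weakened Ru4-H4 and left H4 very hydridic, while the phosphino arms and the amine kept the metal donating in spite of the carbon monoxide. It judged that H3 would reach O5, steer the carbonyl into an outer-sphere approach and ease the charge building on oxygen, the main help in the gas phase. It expected the ketone to resist, with the fused ring at C1 pushing electrons into the carbonyl and the sulfur-bearing methylene offering too little activation to offset that, and it placed the barrier above that of a simple aryl ketone. It reasoned that separating charge in the gas phase cost energy, though the alkoxide stayed by the cationic metal fragment and the new carbon-hydrogen bond paid part of it back, and it called the step mildly uphill. It expected an uphill step to give a somewhat late saddle point, yet it judged that a hydride leaving a weak bond needed only a modest stretch of Ru4-H4.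

C1-H4 stands at 1.57 Å in the transition state, and at the saddle point Ru4-H4 is 1.75 Å. For C1-H4 in the transition state the forecast came to 1.60 Å, 0.03 Å too long, and for Ru4-H4 in the transition structure the forecast stood at 1.83 Å, 0.08 Å too long. At the transition state O5···H3 reads 1.92 Å, and N3-H3 measures 1.03 Å in the transition state. O5-C1 is 1.26 Å at the saddle point, and Ru4-N3 measures 2.19 Å in the transition structure. The angle Ru4-H4-C1 measures 143° in the transition state, and the angle N3-H3-O5 measures 152° in the transition structure. At the end H3 is still on N3 and holds O5, and the two ions lie together as a pair. At the end H4 still bridges to Ru4, although the drawing gives no bond. Bond lengths at the start and the end are left out, as too few were checked.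

OrbMol v2 was fitted to ωB97M-V/def2-TZVPD; a small network taught at that level on like steps corrected its electronic energies. The electronic energies contain no zero-point energy, while a hydrogen moves in this step. Barriers count from the starting minimum, as gas-phase electronic energy. H4 crosses a 10.2 kcal/mol barrier on its way to C1. Only one starting conformer and arrangement of the partners was followed. On the barrier the forecaster said 10.0 kcal/mol, which is 0.2 kcal/mol too low. The second minimum sits 8.8 kcal/mol above the first. On the end minus the start the forecaster gave 5.0 kcal/mol, which is 3.8 kcal/mol too low. One barrier of the step, forward or back, is near the error of the method.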